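What could the forecaster see, and what could it not? It had the reaction as drawn, `COCc1cccc[n:3]1.COC[CH2:2][Br:5]>>COCc1cccc[n+:3]1[CH2:2]COC.[Br-:5]`. It knew which bonds change, and it had no number of the calculation. The step drawn here, read from left to right, is a Menshutkin-type alkylation of an azine at nitrogen by an alkyl halide. Partner A is `COCc1cccc[n:3]1`, which bears N3, and partner B is `COC[CH2:2][Br:5]`, which bears C2 and Br5.

What can be read off these drawings? In partner A a methoxymethyl group stands on the ring carbon next to N3. In partner B, C2 is a methylene end that bears Br5, and the neighbouring carbon carries a methoxy group. N3-C2 forms and C2-Br5 breaks. Both partners are drawn neutral, while the product side shows a formal positive charge on N3 beside a bromide anion.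

Everything beyond the drawings had to be reasoned. The forecaster judged the electronic effect of the ring substituent on N3 to be slight. It reasoned that the methoxymethyl group beside N3 would raise the barrier somewhat. It thought that the methoxy group near C2 would leave that carbon a little less reactive than in a plain alkyl bromide. The forecaster expected bromide to leave readily and to keep the barrier in check. The forecaster reasoned that a neutral nucleophile meeting a neutral electrophile to give ions would reach its transition state beyond the midpoint. The forecaster pictured C2-Br5 stretched appreciably and N3-C2 already fairly short. It concluded that the transition state would be late. The forecaster inferred from all this a value for the barrier and a length for each of the two bonds.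

What has to be known next is the shape of the path. Does an intermediate interrupt it, and is the saddle point a true one? The path runs in one stage, and the calculation locates a saddle point with a single imaginary frequency of 413i cm-1. Which motion does that mode carry? Of the stretching of the two forming and breaking bonds in the imaginary mode, N3-C2 makes up 52%.

Now the lengths, and any length needs its reference. For the bond to bromine, the path begins with C2-Br5 at 1.99 Å at the reactant end of the path. The optimised structure then has C2-Br5 at 2.49 Å at the transition state; the forecast of 2.50 Å for C2-Br5 came out 0.01 Å too long, which counts as a hit.

The bond to nitrogen has its reference at the other end, where the calculation gives N3-C2 at 1.49 Å at the product end of the path. The saddle point itself has N3-C2 at 2.25 Å at the transition state. The forecast of 2.08 Å for N3-C2 came out 0.17 Å too short.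

How high does this structure lie, and how much does the answer depend on the method? What follows is free energy (low modes after Grimme, 1 M) at ωB97M-V/def2-TZVP on geometries from B3LYP-D3(BJ)/ma-def2-SVP (with p functions on hydrogen) in a conductor-like polarizable continuum model of acetonitrile wherever nothing else is named, with each barrier counted from the separated molecules; the geometries were optimised in that medium too. The barrier in free energy (low modes after Grimme, 1 M) above the separated molecules in a conductor-like polarizable continuum model of acetonitrile, always with the saddle point and the minima on both sides as optimised at B3LYP-D3(BJ)/ma-def2-SVP (with p functions on hydrogen), comes to 24.7 kcal/mol at B3LYP-D3(BJ)/ma-def2-SVP (with p functions on hydrogen), 30.6 kcal/mol at M06-2X/def2-TZVP, 28.8 kcal/mol at PBE0-D3(BJ)/def2-TZVP, 30.1 kcal/mol at ωB97X-D/def2-TZVP and 30.1 kcal/mol at ωB97M-V/def2-TZVP. The blind forecast of 25.0 kcal/mol for the barrier in free energy (low modes after Grimme, 1 M) above the separated molecules at ωB97M-V/def2-TZVP//B3LYP-D3(BJ)/ma-def2-SVP (with p functions on hydrogen) in a conductor-like polarizable continuum model of acetonitrile came out 5.1 kcal/mol too low.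

What of the two sides of the step? The computed balance is a reaction energy in free energy (low modes after Grimme, 1 M) between the separate, relaxed molecules of the two sides at ωB97M-V/def2-TZVP//B3LYP-D3(BJ)/ma-def2-SVP (with p functions on hydrogen) in a conductor-like polarizable continuum model of acetonitrile that comes to -7.8 kcal/mol. And what does the surrounding medium do to the height? Going from the gas phase to a conductor-like polarizable continuum model of acetonitrile at B3LYP-D3(BJ)/ma-def2-SVP (with p functions on hydrogen), both on the geometries optimised in a conductor-like polarizable continuum model of acetonitrile, in electronic energy, lowers the barrier, counted from the separated molecules, by 4.6 kcal/mol.

One question remains: where on the path does the saddle point stand? Answering it takes charges and bond orders, so their meaning comes next. By bond order is meant the Wiberg bond order in the IAO basis, by charge the IAO charge, at B3LYP-D3(BJ)/ma-def2-SVP (with p functions on hydrogen).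

Where has the electron density gone? Br5 carries -0.14 e on Br5 at the reactant end of the path, and the saddle point puts -0.61 e on Br5 at the transition state there. Partner A has given up 0.22 e of charge at the transition state.

What remains of the bonds themselves? The saddle point has an N3-C2 bond order of 0.28 at the transition state and a C2-Br5 bond order of 0.50. Set against the two ends of the path, N3-C2 has made 29% of its change in bond order, and C2-Br5 has made 48% of its change in bond order. The two forming and breaking bonds have made 39% of their change in bond order on average, with a synchronicity of 0.76 at the transition state. The blind forecast that the transition state would be late does not hold: this is an early transition state.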